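`O=C[C:8]1(C=O)[O:2][CH2:4]1`

Two formyl groups sit on C8, a ring carbon that carries no hydrogen. Next to it in the three-membered ring stands C4, a methylene end that bears H4 and one other hydrogen, and O2 is the ring oxygen bonded to both carbons. The molecule is an epoxide, and the step is drawn as `O=C[C:8]1(C=O)[O:2][CH2:4]1>>O=C[CH:8](C=O)[O+:2]=[CH-:4]`. Its class: steps of two public data sets, computed anew, in which bonds between the same elements form, break and change their order in the same pattern.

How many bonds take part? Four, all among the four named atoms: two break, one forms, and one changes its order. Reactant and product hold the same atoms, so this is an isomerisation of a single molecule.

What happens to the ring? The C8-C4 bond breaks. That is the bond between the two ring carbons, so the three-membered ring opens, and an open chain remains in which O2 stands between the two carbons. O2 keeps its single bond to the carbon with the formyl groups, a bond that the drawing leaves alone.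

Where does the hydrogen go? The C4-H4 bond breaks and the C8-H4 bond forms, so H4 passes from the methylene end to the carbon that held none. The other hydrogen stays on C4.

What is new in the product? The C4-O2 bond rises to a double bond. O2 now carries a positive formal charge and C4 a negative one, and the two charges leave the molecule neutral overall. Both formyl groups stand on C8 as drawn in the reactant.

Geometries from B3LYP-D3(BJ)/def2-SVP; on them electronic energies in the gas phase, barriers from the minimum at the reactant end of the path. 85.4 kcal/mol at M06-2X/def2-TZVP, 82.9 kcal/mol at ωB97M-V/def2-TZVP: this step's barrier moves by -2.5 kcal/mol between the two. The class's own record, 223 steps computed alike: a median move of -0.8 kcal/mol, eight of ten from -2.2 kcal/mol to -0.2 kcal/mol: this step lies under the lower end of that span. A next step of this class computed alike: its barrier at M06-2X/def2-TZVP plus the class's median, give or take 1.4 kcal/mol, is what to expect at ωB97M-V/def2-TZVP: it held in eight of ten or more of these steps. For this step the sum did not come within the allowance: 84.6 kcal/mol, 1.7 kcal/mol from its barrier at ωB97M-V/def2-TZVP; without the median added the miss is 2.5 kcal/mol; this step is one of the 223 steps counted.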